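Question: which bonds change between which atoms in the reaction `N#Cc1ccc([C:1]#[N+:9][N-:2][C:3](c2ccccc2)=[O:6])cc1>>N#Cc1ccc(-[c:1]2[n:9][n:2][c:3](-c3ccccc3)[o:6]2)cc1`, and how high is its barrier? As drawn, from left to right, this step is a ring closure of an N-acyl nitrile imine to a 1,3,4-oxadiazole.

On C1 of the reactant sits a benzene ring that carries a cyano group para to C1, and this cyano group stands unchanged on both sides of the reaction. C3 bears an unsubstituted phenyl group. Next to C1 stands N9, joined to C1 by a triple bond and carrying a formal positive charge. N2 is joined by single bonds to N9 and to C3 and carries a formal negative charge. C3 holds O6 by a double bond, and O6 has no other neighbour. None of these five atoms bears a hydrogen. The reacting atoms therefore make up an open chain that runs C1, N9, N2, C3, O6, with the two formal charges on the neighbouring nitrogens and a neutral molecule overall.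

One bond forms: C1-O6, between the two ends of the chain. No bond breaks as drawn. The other three changes are changes of order. C3-O6 drops to a single bond. N2-C3 rises to a double bond. C1-N9, a triple bond in the reactant, is a double bond in the product.

What is new in the product is a five-membered ring, closed through O6, with no formal charge on any atom. C1 now bears O6, N9 and its substituted benzene ring, while C3 bears O6, N2 and the phenyl group.

B3LYP-D3(BJ)/def2-SVP for energies, geometries and harmonic frequencies alike, an ideal gas at 298.15 K and 1 atm; in this class one molecule passes through the saddle point, and barriers count from the reactant at its lowest located minimum. A Gibbs free energy of activation adds to the electronic barrier the changes in zero-point energy, thermal enthalpy and, times minus the temperature, entropy. In electronic energy 6.2 kcal/mol, in free energy 7.0 kcal/mol: this reaction's correction comes to +0.8 kcal/mol. By itself the entropy term is +1.8 kcal/mol: on one molecule's way to the saddle point, translation and nearly all rotation stay as they were. 97 reactions of the class are counted: their median correction is +0.8 kcal/mol, and four of five run from +0.4 kcal/mol to +1.4 kcal/mol; here it lies inside that range. A margin of 0.6 kcal/mol around the electronic barrier plus 0.8 kcal/mol took in at least four in five of these reactions: keep it for a further reaction. Here: 7.0 kcal/mol by the sum, 7.0 kcal/mol by the calculation: 0.0 kcal/mol apart, inside the margin.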